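Notes to self on the ring contraction of `C[c:1]1[cH:6][n:8][c:3](N)o1` to `C[C@@:1]12[CH:6]=[N:8][C@:3]1(N)O2`. Start with what sits where. The reactant is a five-membered ring holding one oxygen and one nitrogen. C1 carries the methyl group and is bonded to the ring oxygen and to C6. C3 carries the amino group and is bonded to the same oxygen and to N8. C6 bears a hydrogen and links C1 to N8. With labels the whole change is `C[c:1]1o[c:3](N)[n:8][cH:6]1>>C[C@:1]12O[C@@:3]1(N)[N:8]=[CH:6]2`.

Only one bond is new as drawn. C1-C3 forms across the ring oxygen, so C1, the oxygen and C3 make a three-membered ring, and C1, C3, N8 and C6 make a four-membered ring fused to it. Nothing leaves the molecule and no drawn bond breaks. In the product the double bond is drawn between C6 and N8, and both C1 and C3 have four single bonds. The reacting atoms C1, C3, N8 and C6 form the four-membered ring at the transition state, while the ring of three atoms runs through C1, C3 and the spectator oxygen.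

What would one expect from the structures alone? The forecaster reasoned that the delocalized stabilization of the flat ring would be given up completely. It reasoned that two small rings would have to be built at once, and that C1 and C3 would have to turn from trigonal centres into tetrahedral bridgeheads. The forecaster thought the methyl and amino groups would stabilize the reactant and would offer scant help to the product. It also expected the amino group to give up its conjugation with the ring. From this the forecaster expected a product well above the reactant and a very large barrier. The forecaster argued that a product so high in energy should have a transition state that looks like it, so it guessed a late one. With a single bond forming and no intermediate, the forecaster expected a smooth passage over a single saddle in one stage.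

Now the path itself, from the reactant end. Two conventions before any number: unless something else is named, an energy here is an electronic energy at B3LYP-D3(BJ)/def2-SVP in the gas phase, and a barrier is counted from the minimum at the reactant end of the path, and by bond order is meant the Wiberg bond order in the IAO basis.

The thing to watch is the gap between the two carbons flanking the oxygen. At the start of the stretch, the calculation gives this situation: at 8% of the stretch of the path in which the bonds change the electronic energy at B3LYP-D3(BJ)/def2-SVP in the gas phase is 83.1 kcal/mol above the minimum at the reactant end of the path, with C1-C3 at 1.85 Å (bond order 0.16).

Where is the top? According to the calculation, the transition state lies at 38% of the stretch of the path in which the bonds change. On its position: the blind forecast that the transition state would be late does not hold: judged by how far the bond changes have come, the transition state is central.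

How high is it? The calculation gives a barrier of 89.9 kcal/mol in electronic energy above the minimum at the reactant end of the path at B3LYP-D3(BJ)/def2-SVP in the gas phase. A single-point check on the same geometries gives a barrier of 86.6 kcal/mol in electronic energy above the minimum at the reactant end of the path at ωB97M-V/def2-TZVP//B3LYP-D3(BJ)/def2-SVP in the gas phase. On the height: the blind forecast of 75.0 kcal/mol for the barrier in electronic energy above the minimum at the reactant end of the path at B3LYP-D3(BJ)/def2-SVP in the gas phase came out 14.9 kcal/mol too low.

Next, look at the same carbon-carbon contact at the product end of the stretch, where the calculation finds that at 97% of the stretch of the path in which the bonds change the electronic energy at B3LYP-D3(BJ)/def2-SVP in the gas phase is 81.7 kcal/mol above the minimum at the reactant end of the path, with C1-C3 at 1.52 Å (bond order 0.85).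

Last question for these notes is whether anything interrupts the passage between those two ends; on the shape of the path, the blind forecast that the path would run in one stage holds: the path runs in one stage.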